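`COC(=O)O[C:4]1=[CH:7][C@H:9](c2ccccc2)[N:6]=[N:5][CH2:2]1>>COC(=O)O[C:4](/[CH:7]=[CH:9]\c1ccccc1)=[CH2:2].[N:6]#[N:5]`

`COC[C:4]1=[CH:7][C@H:9](c2ccccc2)[N:6]=[N:5][CH2:2]1>>COC[C:4](/[CH:7]=[CH:9]\c1ccccc1)=[CH2:2].[N:6]#[N:5]`

The pair shown is made of two reactions of a single class: from left to right as drawn, a retro-Diels-Alder loss of dinitrogen from a 3,6-dihydropyridazine to a diene each time.

The methoxycarbonyloxy member and the methoxymethyl member share their ring on the left-hand side: a six-membered ring of C2, C4, C7, C9, N6 and N5. In this ring C2 is a methylene carbon bonded to N5, C4 and C7 are joined by a double bond, C9 carries a hydrogen and a phenyl group and is bonded to N6, and N5 and N6 are joined by a double bond. Each left-hand side is this one molecule. Each right-hand side holds two molecules: an open-chain diene, in which C2, C4, C7 and C9 make up a chain with the phenyl group at C9, and dinitrogen, made of N5 and N6. The same bonds change in both members. C9-N6 and C2-N5 are gone. C4-C2 rises to a double bond, and so does C9-C7. C7-C4 drops to a single bond. N5-N6 rises to a triple bond. The one group that is changed stands on C4, an atom whose bonds change, on both sides: the methoxycarbonyloxy group, attached through an oxygen, in the methoxycarbonyloxy member, and the methoxymethyl group, attached through its methylene carbon, in the methoxymethyl member.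

Lower means more negative or less positive, and a lower member is named only where the two differ by more than 1.0 kcal/mol; the reaction energies compared are electronic ones, from the single level B3LYP-D3(BJ)/def2-SVP; the four numbers rest on the structures optimised in the gas phase; one definition serves both members: right-hand side less left-hand side, taken between the separate, relaxed molecules of the two sides.

In the gas phase the methoxycarbonyloxy member shows a reaction energy of -32.3 kcal/mol, the methoxymethyl member one of -30.8 kcal/mol; the methoxycarbonyloxy member's reaction energy is the lower of the two, by 1.5 kcal/mol.

In a conductor-like polarizable continuum model of toluene, -31.3 kcal/mol is computed as the reaction energy of the methoxycarbonyloxy member, -28.8 kcal/mol as that of the methoxymethyl member: the methoxycarbonyloxy member is lower in reaction energy by 2.5 kcal/mol.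

Subtracting the methoxycarbonyloxy member's reaction energy from the methoxymethyl member's gives the energy of a formal exchange: the methoxymethyl member's reaction forwards, the methoxycarbonyloxy member's backwards.

Between the gas phase and the conductor-like model of toluene the shifts in reaction energy are +1.0 kcal/mol for the methoxycarbonyloxy member, +2.0 kcal/mol for the methoxymethyl member; that takes the difference from +1.5 kcal/mol to +2.5 kcal/mol: a change of 1.0 kcal/mol.

The count for this class covers 315 pairs built from 253 reactions: 0.2 kcal/mol is the median size of a difference's change, 1.7 kcal/mol that of a reaction energy's shift; in eight pairs out of ten the change is 0.4 kcal/mol or less; for the 240 pairs that can be ranked in the gas phase, the ranking in the conductor-like model of toluene is the same in 233, reversed in none and too close to call in 7; this pair is part of that count.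

If the pair is a new one of this class, estimate the difference in the conductor-like model of toluene by the one in the gas phase; eight times out of ten the two lie within 0.4 kcal/mol; in 233 of the 240 ranked pairs the lower member stays the same; the 0.2 kcal/mol of a difference compares with 1.7 kcal/mol for a reaction energy on its own: at least double; the counts compare one setting with the other and give no verdict on the continuum model.

The rule, applied to this pair, misses by 1.0 kcal/mol, outside the 0.4 kcal/mol allowed; the ranking is the same both times: the methoxycarbonyloxy member lies lower in the gas phase and in the conductor-like model of toluene.

How often such an estimate holds was counted on some computed cases of the class; for further cases it may hold less often.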